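Question: for the hydrogen shift `Oc1ccc([C:2](=[CH2:7])/[CH:6]=[CH:3]\[CH3:9])cc1>>Oc1ccc(/[C:2]([CH3:7])=[CH:6]/[CH:3]=[CH2:9])cc1`, follow H9 along the computed path and state where the transition state lies and how high the barrier is.

The answer starts from the structures as drawn. In the reactant `Oc1ccc([C:2](=[CH2:7])/[CH:6]=[CH:3]\[CH3:9])cc1`, C2 carries the hydroxyphenyl ring, with the hydroxy group on the ring carbon opposite to the point of attachment. C2 is also doubly bonded to the terminal methylene carbon C7 and singly bonded to C6. C6 is doubly bonded to C3, and C3 bears the methyl carbon C9, one of whose hydrogens is H9. The chain from C7 through C2, C6 and C3 to C9 therefore has the methylene group at one end and the methyl group at the other, with the aryl group on C2 as its only further substituent.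

In the product `Oc1ccc(/[C:2]([CH3:7])=[CH:6]/[CH:3]=[CH2:9])cc1`, the former H9 sits on C7, which is now a methyl carbon, and C9 is a terminal methylene carbon. Read off the two drawings, H9-C9 breaks and H9-C7 forms. Within the chain, C9-C3 rises to a double bond and C6-C2 rises to a double bond. C3-C6 drops to a single bond and C2-C7 drops to a single bond. The aryl group and its hydroxy group are drawn alike on both sides.

Three things are open. Where along the path does the transition state lie? How far has each of the two bonds to H9 come there? How high is the climb?

Two conventions are needed for what comes next: charges are IAO charges and bond orders are Wiberg bond orders in the IAO basis, and the level is B3LYP-D3(BJ)/def2-SVP in the gas phase and the energies are given in electronic energy, unless something else is named; a barrier is counted from the minimum at the reactant end of the path.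

Look at H9 near the reactant end, with its distance to each of the two terminal carbons: at 3% of the stretch of the path in which the bonds change the electronic energy at B3LYP-D3(BJ)/def2-SVP in the gas phase is 12.8 kcal/mol above the minimum at the reactant end of the path, with H9-C7 at 2.02 Å (bond order 0.05), H9-C9 at 1.11 Å (0.90).

The next thing to look at is the top of the path and the position of H9 between C9 and C7. In the calculation, the transition state comes at 49% of the stretch of the path in which the bonds change, and judged by how far the bond changes have come, the transition state is central. The hydrogen is located as follows: at 49% of the stretch of the path in which the bonds change the electronic energy at B3LYP-D3(BJ)/def2-SVP in the gas phase is 32.1 kcal/mol above the minimum at the reactant end of the path, with H9-C7 at 1.43 Å (bond order 0.46), H9-C9 at 1.43 Å (0.46). On the two bonds to H9, at the transition state, H9-C9 and H9-C7 are about equally far along. As for the course of the whole set of bond changes, along the path the bonds change in one stage.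

The climb to this saddle point comes out as a 32.1 kcal/mol barrier in electronic energy above the minimum at the reactant end of the path at B3LYP-D3(BJ)/def2-SVP in the gas phase. A single-point energy on the same geometries yields a 36.7 kcal/mol barrier in electronic energy above the minimum at the reactant end of the path at ωB97M-V/def2-TZVP//B3LYP-D3(BJ)/def2-SVP in the gas phase.

What remains is the product end, where the same two distances of H9 are to be read again: at 96% of the stretch of the path in which the bonds change the electronic energy at B3LYP-D3(BJ)/def2-SVP in the gas phase is 13.8 kcal/mol above the minimum at the reactant end of the path, with H9-C7 at 1.11 Å (bond order 0.89), H9-C9 at 2.01 Å (0.06).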